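Looking at `[H]/N=[CH:2]\[C:5](=[O:1])[C:7]#C`, the forecaster pictured a carbonyl carbon that would let go of both its neighbours while those neighbours join up. The drawn change is plain enough. C5 carries the oxygen O1 and sits between the imine carbon C2 and the alkyne carbon C7. C5-C2 breaks, C5-C7 breaks, and C2-C7 forms, which leaves `[C-:5]#[O+:1]` and `[H]/N=[CH:2]\[C:7]#C`. The reacting carbons C2, C5 and C7 make a ring of three atoms at the transition state.

The forecaster reasoned that the cost would be set by two strong carbon-carbon single bonds that must stretch before anything is paid back. It thought that the payback would come from the new carbon-carbon link and from the tightening of the carbon-oxygen bond. The forecaster argued that the imine and the alkyne could spread out the electrons that gather on the two termini, and it expected this to take something off the price of an ordinary ketone. The forecaster also assumed that the forced three-centre arrangement at C5 would keep the climb costly. On the geometry, the forecaster pictured all the changing bonds as long and partial at the top of the hill. It expected the new bond to be only partly closed and the C5-C2 bond to be stretched well beyond a normal single bond. The forecaster concluded that making and breaking would be about equally advanced, so that the transition state should be central.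

Now to the optimised saddle point, which has a single imaginary frequency of 832i cm-1. The bond that closes comes out as C2-C7 measuring 1.78 Å at the transition state, against C2-C7 measuring 1.44 Å at the product end of the path. On that distance, the blind forecast of 1.95 Å for C2-C7 at the transition state is 0.17 Å longer than the calculated value. The link between the carbonyl carbon and the imine carbon is the next one to look at. The geometry starts with C5-C2 measuring 1.51 Å at the reactant end of the path and arrives at C5-C2 measuring 1.50 Å at the transition state. The forecast of 2.05 Å for C5-C2 is 0.55 Å longer than the calculated value. The other side of the carbonyl carbon tells its own tale, with C5-C7 measuring 1.46 Å at the reactant end of the path and then C5-C7 measuring 2.00 Å at the transition state.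

How far has each bond come in terms of bonding? A word on definitions: charges are IAO charges and bond orders are Wiberg bond orders in the IAO basis, at B3LYP-D3(BJ)/def2-SVP. By that count, C5-C7 has made 67% of its change in bond order at the transition state, and C2-C7 has made 48% of its change in bond order. For the imine side, C5-C2 has made 5% of its change in bond order. The motion across the top has the same cast of bonds: C2-C7 makes up 59% of the stretching of the three forming and breaking bonds in the imaginary mode, and C5-C7 makes up 33% of the stretching of the three forming and breaking bonds in the imaginary mode. Over the whole set, the three forming and breaking bonds have made 40% of their change in bond order on average at the transition state. As to where the saddle point lies, the blind forecast that the transition state would be central does not hold: this is an early transition state.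

That leaves the price of the step. The convention is this: unless something else is named, an energy here is an electronic energy at ωB97M-V/def2-TZVP on geometries from B3LYP-D3(BJ)/def2-SVP in the gas phase, and a barrier is counted from the minimum at the reactant end of the path. The two ends of the path are separated by a reaction energy in electronic energy between the minima at the two ends of the path at ωB97M-V/def2-TZVP//B3LYP-D3(BJ)/def2-SVP in the gas phase that comes to -0.7 kcal/mol. For the climb itself the calculation finds a barrier in electronic energy above the minimum at the reactant end of the path at ωB97M-V/def2-TZVP//B3LYP-D3(BJ)/def2-SVP in the gas phase that comes to 80.2 kcal/mol. Against this figure, the blind forecast of 64.0 kcal/mol for the barrier in electronic energy above the minimum at the reactant end of the path at ωB97M-V/def2-TZVP//B3LYP-D3(BJ)/def2-SVP in the gas phase lies 16.2 kcal/mol under the calculated value.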